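Begin at the reactant end of the path, before any bond has started to change. The reaction as drawn is `CO[C:2]1=[CH:7][C:4](=O)[C@@H:8]1C1OCCO1>>CO/[C:2]([CH:7]=[C:4]=O)=[CH:8]/C1OCCO1`. The step drawn here, read from left to right, is an electrocyclic ring opening of a cyclobutenone to a vinylketene.

Look at the left-hand side with me. What do you have there? Four carbon atoms make up a ring: C2, C7, C4 and C8, in that order around it. C2 and C7 share the ring's double bond. C4 carries the carbonyl oxygen, and C8 is the saturated ring carbon that stands between C4 and C2.

What sits on these atoms? C2 bears the methoxy group, joined through its oxygen. C7 bears one hydrogen. C4 has no hydrogen at all: its three partners are C7, C8 and the carbonyl oxygen. C8 bears one hydrogen and a second ring, a five-membered one that holds two oxygen atoms and two methylene carbons. That second ring is attached to C8 through its carbon between the two oxygens, and C8 is a stereocentre as drawn.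

Now go across the arrow. Which bond breaks? C4-C8 breaks, so the four-membered ring opens and you are left with an open chain. No new bond forms between atoms that started unbonded. The three other changes are changes of order. C4-C7 rises to a double bond, and C4 now stands in the ketene unit, doubly bonded to C7 and to its oxygen. C2-C8 rises to a double bond. C7-C2 drops to a single bond.

What has become of the groups? Each one stays on the atom that bore it. The methoxy group is still on C2, which now also carries the ketene chain through C7. The five-membered ring and the hydrogen are still on C8. Read the drawn product with care at its new alkene: across C2-C8, the methoxy group and the five-membered ring stand on opposite sides.

At B3LYP-D3(BJ)/def2-SVP in the gas phase: electronic energies, counted from the minimum at the reactant end of the path; a bond's progress is the share made of its change in Wiberg bond order between the path's two ends. The step has a barrier of 26.5 kcal/mol and a reaction energy of +6.1 kcal/mol. The saddle point has C4-C8 at 2.22 Å (bond order 0.34). The 632 steps of its class, computed alike, have a median of 59% for how far the breaking bond has come at the saddle point, and eight of ten lie between 56% and 63%; here it is 66%: this step lies over the upper end of that span. Of these steps the half with a reaction energy of -1.5 kcal/mol or under has its saddle points at a median of 58%, the other half at 60%: in this class the bonds have come less far at the saddle points of the steps with the lower reaction energies; this step is of the half with the higher reaction energies. Three classes computed alike, in the order of their median reaction energies, each with that median and with the median of how far the bonds have come at its saddle points: 165 steps of the kind a Curtius rearrangement: -47.7 kcal/mol, 35%; 165 steps of the kind a hetero-Diels-Alder reaction of a heterodiene with an alkene: -29.0 kcal/mol, 35%; this step's own class, 632 steps: -1.5 kcal/mol, 59%. Within 4 points of the median of this step's class: there lie eight of ten or more of its steps, and so much a next step of the class has to allow for; less far the lower that next step's reaction energy. At the more reliable ωB97M-V/def2-TZVP the median reaction energy for the Curtius rearrangement would be about -56 kcal/mol in place of -47.7 kcal/mol.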